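The forecaster pictured a hydrogen crossing from one carbon to its neighbour while the bond between the two carbons gives way. In `CNC[CH2:4][CH:7]([NH2:6])[NH2:1]` the carbon C7 carries H7, the two amino nitrogens N1 and N6, and the methylene carbon C4. On the way to `[NH2+:6]=[C-:7][NH2:1]` and `CNC[CH3:4]`, C7-H7 breaks, C7-C4 breaks and C4-H7 forms. The three reacting atoms C4, C7 and H7 make up a ring of three at the transition state.

What did the forecaster think of the fragment that keeps C7? The forecaster reasoned that the two amino groups would stabilise the divalent carbon. It reasoned that this support would develop along the path as C7 gives up its two partners.

How high should the climb be? The forecaster argued that a strong bond between two carbons and a bond to hydrogen would be traded for a new bond to hydrogen and a lone pair only. The forecaster concluded that the forward barrier should be the cost of the products plus a further barrier of the reverse insertion.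

Where should the transition state lie? The forecaster expected it to be late and to look like the products. The migrating hydrogen was expected to stand close to C4 already, and the bond from C7 to C4 was expected to be stretched and largely broken.

Now the geometry of the calculation. The starting minimum has a C7-C4 distance of 1.54 Å at the reactant end of the path and a C7-H7 distance of 1.10 Å. The saddle point shows 1.72 Å for C4-H7 and 1.15 Å for C7-H7 and 2.43 Å for C7-C4 at the transition state. It carries a single imaginary frequency of 1048i cm-1, and within that mode C4-H7 makes up 89% of the stretching of the three forming and breaking bonds in the imaginary mode.

How far has each bond changed? Here bond orders are Wiberg bond orders in the IAO basis and charges are IAO charges, at B3LYP-D3(BJ)/def2-SVP. The calculation gives a C7-C4 bond order of 0.44 at the transition state, a C7-H7 bond order of 0.75 and a C4-H7 bond order of 0.19. Counted as progress, C7-C4 stands at 55% of its change in bond order, while C4-H7 stands at 20% of its change in bond order. Over all of them, the three forming and breaking bonds have made 32% of their change in bond order on average. The two bonds from C7 to nitrogen appear with a C7-N6 bond order of 1.25 and a C7-N1 bond order of 1.27.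

Where does the charge go? The calculation finds C4 with a charge of -0.25 e at the reactant end of the path and C4 with a charge of -0.49 e at the transition state.

What does the step cost? For the energies, the level is ωB97M-V/def2-TZVP//B3LYP-D3(BJ)/def2-SVP in the gas phase and the energies are given in electronic energy, unless something else is named; a barrier is counted from the minimum at the reactant end of the path. The calculation gives a barrier of 75.3 kcal/mol in electronic energy above the minimum at the reactant end of the path at ωB97M-V/def2-TZVP//B3LYP-D3(BJ)/def2-SVP in the gas phase. The two ends of the path are separated by a reaction energy of 25.5 kcal/mol in electronic energy between the minima at the two ends of the path at ωB97M-V/def2-TZVP//B3LYP-D3(BJ)/def2-SVP in the gas phase.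

The verdicts can now be taken one at a time. On the barrier: the blind forecast of 64.0 kcal/mol for the barrier in electronic energy above the minimum at the reactant end of the path at ωB97M-V/def2-TZVP//B3LYP-D3(BJ)/def2-SVP in the gas phase came out 11.3 kcal/mol too low. On the place of the transition state: the blind forecast that the transition state would be late does not hold: the transition state is early. On the new bond to hydrogen: the blind forecast of 1.35 Å for C4-H7 at the transition state came out 0.37 Å too short. On the bond between the two carbons: the forecast of 2.15 Å for C7-C4 came out 0.28 Å too short.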